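On the left of `CC(=O)c1ccc(-c2cn[c:3]([N:2]=[N+:9]=[N-:1])[n:4]c2)cc1>>CC(=O)c1ccc(-c2cn[c:3]3[n:2][n:9][n:1][n:4]3c2)cc1`, an azido group sits on C3 of a pyrimidine ring, and the ring nitrogen N4 is bonded to C3. As drawn, from left to right, this step is an azide-tetrazole ring closure. The reactant is an aryl-substituted azidopyrimidine. C3 has three neighbours, all of them nitrogen: N2 of the azido group, N4, and the second ring nitrogen, which carries no label. The azido group is a chain of three nitrogens, N2, N9 and N1, joined to the ring through N2. As drawn, N9 bears a formal positive charge and N1, the terminal atom of the chain, a formal negative charge, and the molecule as a whole is neutral. N1 carries no substituent. N4 is bonded to C3 and to a ring carbon that bears one hydrogen, and it carries no substituent either. The ring carbon opposite C3 bears a phenyl ring, and that phenyl ring has an acetyl group at its para position. The other two carbons of the pyrimidine ring each bear one hydrogen. The product is an isomer of the reactant: no atom enters or leaves, and no hydrogen moves. One bond forms, N4-N1, and it joins the terminal atom of the azido group to the ring nitrogen bonded to C3. No bond breaks. C3-N2, a single bond as drawn on the left, gains double-bond character. N9 and N1 stay bonded to each other. The formal charges of the azido group are absent from the product as drawn. The product holds a five-membered ring of four nitrogens and one carbon, fused to the six-membered ring that carried the azido group. Going round the new ring, the atoms are C3, N2, N9, N1 and N4, and C3 and N4 belong to both rings. The acetylphenyl group stays on the same ring carbon, and the acetyl group has no part in any bond that changes. At B3LYP-D3(BJ)/def2-SVP in the gas phase: electronic energies, counted from the minimum at the reactant end of the path; a bond's progress is the share made of its change in Wiberg bond order between the path's two ends. The step has a barrier of 25.0 kcal/mol and a reaction energy of +6.6 kcal/mol. The saddle point has N4-N1 at 1.93 Å (bond order 0.48). The 382 steps of its class, computed alike, have a median of 36% for how far the forming bond has come at the saddle point, and eight of ten lie between 23% and 39%; here it is 39%: this step lies at the upper edge of that span, within a point of its end. Up to a reaction energy of +0.9 kcal/mol, their median, these steps make up the half with the lower reaction energies, with saddle points at a median of 25%; the other half at 38%: in this class the bonds have come less far at the saddle points of the steps with the lower reaction energies; this step is of the half with the higher reaction energies. Three classes, computed alike and ordered by their median reaction energies, each with that median and, behind it, the median of how far the bonds have come at its saddle points: a loss of carbon dioxide from a dioxazolone to an isocyanate (the Lossen type), 65 steps: -46.0 kcal/mol, 45%; a [2+2] cycloaddition of two ketenes to a 4-alkylidene beta-lactone (the diketene type), 251 steps: -30.8 kcal/mol, 33%; this step's class, 382 steps: +0.9 kcal/mol, 36%. Eight of ten or more of the steps of this step's class keep within 13 points of its median; allow for as much on a next step of the class; less far the lower that next step's reaction energy. At the more reliable ωB97M-V/def2-TZVP the median reaction energy for this step's class would be about -5 kcal/mol in place of +0.9 kcal/mol, so over half of the steps counted for it are downhill, not uphill.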